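What does the drawing fix before anyone computes anything? The starting molecule `O=C1C=C(c2ccccc2)[C@H]1c1ccncc1` is a four-membered ring ketone. With labels it reads `O=[C:1]1[CH:8]=[C:7](c2ccccc2)[C@H:3]1c1ccncc1`. C1 is the carbonyl carbon. It is bonded to C8, which carries one hydrogen, and to C3, which carries one hydrogen and a pyridyl ring. C7 sits between C8 and C3 and carries a phenyl ring, and C8 and C7 share the double bond of the ring. C3 is the one stereocentre of the molecule.

Which bonds have to change? The drawn step `O=[C:1]1[CH:8]=[C:7](c2ccccc2)[C@H:3]1c1ccncc1>>O=[C:1]=[CH:8]/[C:7](c1ccccc1)=[CH:3]/c1ccncc1` can be read directly. C1-C3 breaks and the ring opens. C1-C8 rises to a double bond, C7-C3 rises to a double bond, and C8-C7 drops to a single bond. Both paths share this list, and both products carry a ketene end. What, then, separates them? The arrangement at the C7-C3 double bond of the product. The Z-alkene product `O=[C:1]=[CH:8]/[C:7](=[CH:3]/c1ccncc1)c1ccccc1` has the pyridyl ring on the phenyl side of that bond, across from C8. The E-alkene product `O=[C:1]=[CH:8]/[C:7](=[CH:3]\c1ccncc1)c1ccccc1` has the pyridyl ring on the side of C8, across from the phenyl ring.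

Can the structures alone tell the two paths apart? The forecaster pictured C3 turning one of two ways as the ring opens. On the Z-alkene path the pyridyl ring would swing outward, and on the E-alkene path it would swing inward toward C8. An aryl ring turning inward would have to pass close to the carbonyl oxygen and C8, while one turning outward, the forecaster mistakenly thought, would sweep into empty space; in fact it swings toward the phenyl ring on C7. The forecaster argued that a group turning inward would need strong acceptor character to gain from the breaking bond. The forecaster reasoned that the pyridyl nitrogen would be remote from C3, and that the ring would behave mostly like a phenyl ring. The forecaster expected that the Z-alkene path would have the lower barrier, and that the gap would stay moderate given a little acceptor character in the ring.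

Unless something else is named, an energy here is an electronic energy at ωB97M-V/def2-TZVP on geometries from B3LYP-D3(BJ)/def2-SVP in the gas phase, and a barrier is counted from the minimum at the reactant end of the path. The order of the two barriers: the blind forecast that the Z-alkene path would have the lower barrier holds: the barrier in electronic energy above the minimum at the reactant end of the path at ωB97M-V/def2-TZVP//B3LYP-D3(BJ)/def2-SVP in the gas phase on the Z-alkene path, 24.2 kcal/mol, is lower than that on the E-alkene path, 27.5 kcal/mol. The blind forecast of 4.0 kcal/mol for the gap by which the Z-alkene path would lie below the other, both barriers taken in electronic energy above the minimum at the reactant end of the path at ωB97M-V/def2-TZVP//B3LYP-D3(BJ)/def2-SVP in the gas phase, came out 0.7 kcal/mol too large, which counts as a hit.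

How large is the separation between the two saddle points? The barrier in electronic energy above the minimum at the reactant end of the path at ωB97M-V/def2-TZVP//B3LYP-D3(BJ)/def2-SVP in the gas phase of the E-alkene path lies 3.3 kcal/mol above that of the Z-alkene path. The Z-alkene path is favoured over the E-alkene path, of the paths computed.

Do the two ends of the paths differ? The reaction energy in electronic energy between the minima at the two ends of the path at ωB97M-V/def2-TZVP//B3LYP-D3(BJ)/def2-SVP in the gas phase on the Z-alkene path, 2.5 kcal/mol, and that on the E-alkene path, 2.3 kcal/mol, are about the same.

Now the saddle points themselves, and what has to be known about them. Charges are IAO charges and bond orders are Wiberg bond orders in the IAO basis, at B3LYP-D3(BJ)/def2-SVP. The two paths are about the same in the C1-C3 distance, the charge on C1 and the charge on C3, all at the transition state. The position along the path is a separate question. The Z-alkene transition state is central, and the E-alkene transition state is late.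

A last check: what do the barriers look like with the method behind the geometries? The calculation has a 19.8 kcal/mol barrier in electronic energy above the minimum at the reactant end of the path at B3LYP-D3(BJ)/def2-SVP in the gas phase on the Z-alkene path. Beside it stands a 23.7 kcal/mol barrier in electronic energy above the minimum at the reactant end of the path at B3LYP-D3(BJ)/def2-SVP in the gas phase on the E-alkene path.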